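Look at the step as drawn: `COC(=O)[C:3]1=[C:2](Oc2ccccc2)[CH2:1][C:5](=O)[O:8][CH2:9]1>>COC(=O)[C:3]([C:2](Oc1ccccc1)=[CH2:1])=[CH2:9].O=[C:5]=[O:8]`. Start on the left. The reactant holds a six-membered ring, and it closes through one oxygen atom. C3 carries the methyl ester group. C2 is joined to C3 by the ring's carbon-carbon double bond, and it carries the phenoxy group. C1 is a methylene group between C2 and the ring carbonyl carbon C5. O8 is the ring oxygen, bonded to C5 and to the methylene carbon C9, and C9 is attached to C3.

Now compare the two sides. What has to change? Two bonds break: C1-C5 and C9-O8. C1-C2 rises to a double bond, and so do C3-C9 and C5-O8. C2-C3 drops to a single bond. C5 and O8 leave the ring as part of carbon dioxide, and the ester and phenoxy groups stay behind on the diene. As drawn, from left to right, this step is a retro-hetero-Diels-Alder loss of carbon dioxide from a 3,6-dihydro-2-pyranone to a diene.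

So how high is the saddle point between these two sides? And counted from where? For this case, energies are given in electronic energy at ωB97M-V/def2-TZVP//B3LYP-D3(BJ)/def2-SVP in the gas phase, unless something else is named, and a barrier is counted from the reactant at its lowest located minimum. The calculation arrives at a barrier of 41.3 kcal/mol in electronic energy above the reactant at its lowest located minimum at ωB97M-V/def2-TZVP//B3LYP-D3(BJ)/def2-SVP in the gas phase.

Is there a second starting point? One molecule stands on the left, so you have no two partners to pull apart. The minimum at the reactant end of the path is a starting point of its own. A count from that point comes to a barrier of 41.3 kcal/mol in electronic energy above the minimum at the reactant end of the path at ωB97M-V/def2-TZVP//B3LYP-D3(BJ)/def2-SVP in the gas phase.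

Now, does the number stay put when you change the method used for the energy? Keeping the structures of the saddle point and of the minima on both sides as B3LYP-D3(BJ)/def2-SVP gave them, the barrier in electronic energy above the reactant at its lowest located minimum in the gas phase is 37.0 kcal/mol at B3LYP-D3(BJ)/def2-SVP, 44.5 kcal/mol at M06-2X/6-31G(d), 42.7 kcal/mol at M06-2X/def2-TZVP, 40.8 kcal/mol at ωB97X-D/def2-TZVP and 41.3 kcal/mol at ωB97M-V/def2-TZVP. Take the shifts one at a time. For the first, going from B3LYP-D3(BJ)/def2-SVP to M06-2X/6-31G(d)//B3LYP-D3(BJ)/def2-SVP, in electronic energy in the gas phase, raises the barrier, counted from the reactant at its lowest located minimum, by 7.5 kcal/mol. Next, going from B3LYP-D3(BJ)/def2-SVP to M06-2X/def2-TZVP//B3LYP-D3(BJ)/def2-SVP, in electronic energy in the gas phase, raises the barrier, counted from the reactant at its lowest located minimum, by 5.7 kcal/mol. And for the third, going from B3LYP-D3(BJ)/def2-SVP to ωB97X-D/def2-TZVP//B3LYP-D3(BJ)/def2-SVP, in electronic energy in the gas phase, raises the barrier, counted from the reactant at its lowest located minimum, by 3.8 kcal/mol.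

What happens if you put a continuum around the molecule? Two solvents appear, each with two models. Going from the gas phase to a conductor-like polarizable continuum model of acetonitrile at B3LYP-D3(BJ)/def2-SVP, in electronic energy, lowers the barrier, counted from the reactant at its lowest located minimum, by 1.9 kcal/mol. With the second model of that solvent, going from the gas phase to the SMD (solvation model based on density) continuum model of acetonitrile at B3LYP-D3(BJ)/def2-SVP, in electronic energy, lowers the barrier, counted from the reactant at its lowest located minimum, by 1.3 kcal/mol. Change the solvent, and going from the gas phase to a conductor-like polarizable continuum model of toluene at B3LYP-D3(BJ)/def2-SVP, in electronic energy, moves the barrier, counted from the reactant at its lowest located minimum, by 1.0 kcal/mol, which counts as about the same. With its second model, going from the gas phase to the SMD (solvation model based on density) continuum model of toluene at B3LYP-D3(BJ)/def2-SVP, in electronic energy, moves the barrier, counted from the reactant at its lowest located minimum, by 0.4 kcal/mol, which counts as about the same.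

Finally, where does the step lead? The step comes with a 0.2 kcal/mol reaction energy in electronic energy between the minima at the two ends of the path at ωB97M-V/def2-TZVP//B3LYP-D3(BJ)/def2-SVP in the gas phase. It also comes with a 0.5 kcal/mol reaction energy in electronic energy between the minima at the two ends of the path at B3LYP-D3(BJ)/def2-SVP in the gas phase.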